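Bonds to make and break in `C[C@@H:3]1[O:6][CH:7]=[C:5]1c1cccnc1>>C/[CH:3]=[C:5](\c1cccnc1)[CH:7]=[O:6]`: O6-C3 breaks, and no pair of atoms that is unbonded in the reactant gets a bond. As drawn, from left to right, this step is a four-electron ring opening of a 2H-oxete. The reactant is a four-membered ring of C3, O6, C7 and C5, with its one carbon-carbon double bond between C7 and C5. C3 is the saturated ring carbon and a stereocentre: it is bonded to O6 and C5 and carries a methyl group and a hydrogen. O6, the ring oxygen, links C3 to C7. C7 carries a hydrogen. C5 carries the pyridine ring, attached through the carbon meta to the ring nitrogen. In the product the ring is gone and the chain is an unsaturated aldehyde: C7-C5 drops to a single bond, O6-C7 rises to a double bond, and C5-C3 rises to a double bond. C7 now bears O6 as its carbonyl oxygen, and C3 is an alkene carbon with its methyl group and hydrogen. As drawn, that methyl group stands on the same side of the new double bond as the pyridine ring, with the aldehyde group on the opposite side. One level throughout, B3LYP-D3(BJ)/def2-SVP, gas phase, geometries and harmonic frequencies included; in this class one molecule passes through the saddle point; each barrier is taken from the reactant at its lowest located minimum. The energy that vibrations keep at absolute zero, the zero-point energy, differs between starting point and saddle point: that difference is added to the electronic barrier. This step's barrier is 23.5 kcal/mol in electronic energy and 21.7 kcal/mol with zero-point energy: a correction of -1.8 kcal/mol. Four in five of 251 counted steps of the class show a correction from -2.0 kcal/mol to -1.3 kcal/mol, median -1.8 kcal/mol; this step's correction lies inside that range. Taking 1.8 kcal/mol off the electronic barrier of each of these steps gave the one with zero-point energy to within 0.5 kcal/mol in at least four cases in five: the margin to keep. On this step the rule predicts 21.7 kcal/mol, the calculation finds 21.7 kcal/mol, 0.0 kcal/mol away, inside the margin.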